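What sits on the atoms that react in `c1ccc(-[c:9]2[n:2][cH:3][cH:10][n:4][n:6]2)cc1.C/[CH:8]=[CH:11]/C=O>>C[C@@H:8]1[C@@:9]2(c3ccccc3)[N:2]=[CH:3][C@H:10]([N:4]=[N:6]2)[C@H:11]1C=O`? In `c1ccc(-[c:9]2[n:2][cH:3][cH:10][n:4][n:6]2)cc1`, C9 bears a phenyl group and stands between N2 and N6, while C10 bears a hydrogen and stands between C3 and N4. C3 bears a hydrogen too. In `C/[CH:8]=[CH:11]/C=O`, C8 bears a methyl group and a hydrogen, C11 bears a formyl group and a hydrogen, and a double bond joins C8 and C11.

How is the ring of the first reactant built? It is a six-membered ring with three nitrogens. Going round it from C9, the atoms are N2, C3, C10, N4 and N6, which places N4 and N6 next to each other.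

Which atoms become joined? In the product `C[C@H:8]1[C@H:11](C=O)[C@@H:10]2[CH:3]=[N:2][C@@:9]1(c1ccccc1)[N:6]=[N:4]2`, C8 is bonded to C9 and C11 is bonded to C10. C9-C8 and C10-C11 are therefore the two new bonds. No bond breaks in this step, and the product holds every atom of both reactants.

What becomes of the bonds already there? C8-C11 drops to a single bond. C9-N6, N4-C10, C9-N2 and C3-C10 each drop to a single bond. N6-N4 and N2-C3 each rise to a double bond.

What shape does the product have? C9 and C10 become the bridgeheads of a bicyclic structure, linked by three bridges of two atoms each: N2 and C3, N6 and N4, C8 and C11. C9 now has four neighbours: N2, N6, C8 and the phenyl group. C10 has N4, C3, C11 and a hydrogen. The methyl group on C8 and the formyl group on C11 stand on the bridge of carbons that came from the second reactant.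

How high is the barrier of this step?

No structure was relaxed in a solvent: each number there rests on single points at the gas-phase geometries and is set against the gas phase; energies are electronic, at B3LYP-D3(BJ)/def2-SVP, the barrier counted from the complex of the two partners; 0.5 kcal/mol or less counts as about the same. The calculation gives the step a barrier of 29.3 kcal/mol in the gas phase.

In acetonitrile the conductor-like model lowers the barrier by 0.7 kcal/mol and SMD lowers it by 0.8 kcal/mol. In toluene the conductor-like model lowers the barrier by 0.4 kcal/mol and SMD raises it by 0.2 kcal/mol: both count as about the same as in the gas phase. In the conductor-like model the barrier comes out about the same in acetonitrile and in toluene: 0.3 kcal/mol apart.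

Charges are IAO charges. The labelled atoms are C9, N2, C3, C10, N4 and N6 of the ring in `c1ccc(-[c:9]2[n:2][cH:3][cH:10][n:4][n:6]2)cc1` and C8 and C11 of `C/[CH:8]=[CH:11]/C=O`, and at them C9-C8 and C10-C11 form, C8-C11, C9-N6, N4-C10, C9-N2 and C3-C10 each drop to a single bond, and N6-N4 and N2-C3 each rise to a double bond. At the transition state the labelled atoms bear about as much charge, signs aside, as at the reactant end of the path. In every 100 steps computed alike whose labelled atoms bear about as much charge, signs aside, at the transition state, acetonitrile in the conductor-like model lowers the barrier in 47, raises it in 18 and leaves it about the same in 35: this step belongs to the 47 with the lower barrier; in SMD acetonitrile lowers this step's barrier.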